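The bonds to be made and broken stand in the reaction `O=C(C(F)(F)F)[C:2]1=[CH:13][CH2:11][CH2:6][CH:7]=[CH:1]1.[CH2:3]=[CH2:8]>>O=C(C(F)(F)F)[c:2]1[cH:13][cH:11][cH:6][cH:7][cH:1]1.[CH3:3][CH3:8]`: H11-C3 and H6-C8 form, while H11-C11 and C6-H6 break. As drawn, from left to right, this step is a transfer of two hydrogens from a dihydroarene to an alkene, drawn as one step. The dihydroarene `O=C([C:2]1=[CH:13][CH2:11][CH2:6][CH:7]=[CH:1]1)C(F)(F)F` is a six-membered carbon ring with two double bonds, one between C2 and C13 and one between C7 and C1, separated by one single bond. The two remaining ring atoms, C11 and C6, are neighbouring methylene carbons. C11 carries H11 and one further hydrogen and is bonded to C13; C6 carries H6 and one further hydrogen and is bonded to C7. C13, C7 and C1 each bear one hydrogen. C2 bears the one substituent of the ring, a trifluoroacetyl group, whose carbonyl carbon is bonded directly to C2 and carries a trifluoromethyl group. C11 lies two ring bonds from C2, and C6 lies three. The alkene `[CH2:3]=[CH2:8]` is ethylene, with no substituent at either methylene end, C3 or C8. H11 passes from C11 to C3, and H6 passes from C6 to C8. C3-C8 drops to a single bond, giving ethane, `CC`. In the ring, C11-C6, C11-C13 and C6-C7, all drawn single in the reactant, gain double-bond character. C7-C1 and C2-C13, drawn double in the reactant, become bonds of the new benzene ring of `O=C([c:2]1[cH:13][cH:11][cH:6][cH:7][cH:1]1)C(F)(F)F`, in which C2 bears the trifluoroacetyl group and each of the other five ring carbons bears one hydrogen. Electronic energies in the gas phase, barriers from the separated molecules; both levels on geometries from B3LYP-D3(BJ)/def2-SVP. This step's barrier is 21.8 kcal/mol at B3LYP-D3(BJ)/def2-SVP and 33.2 kcal/mol at ωB97M-V/def2-TZVP: it moves by +11.4 kcal/mol. In its class, 32 steps computed alike, the same change comes to +11.4 kcal/mol in the median and to between +10.8 kcal/mol and +11.9 kcal/mol in eight of ten: this step lies inside that span. A next step of this class computed alike: its barrier at B3LYP-D3(BJ)/def2-SVP plus the class's median, give or take 0.6 kcal/mol, is what to expect at ωB97M-V/def2-TZVP: it held in eight of ten or more of these steps. For this step too the sum came within the allowance: 33.2 kcal/mol, 0.0 kcal/mol from its barrier at ωB97M-V/def2-TZVP; with nothing added the two barriers lie 11.4 kcal/mol apart; this step is itself among the 32 steps counted.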